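In `C/[N+:3]([CH2-:6])=[CH:1]/C#N` C1 carries a cyano group and one hydrogen and is joined by a double bond to N3. N3 bears a methyl group and a formal positive charge, and its third neighbour is C6, a methylene carbon with a formal negative charge. In `CO[C:2](C)=[CH2:9]` C2 carries a methoxy group and a methyl group and is joined by a double bond to C9, a terminal methylene carbon. The whole step is drawn as `C/[N+:3]([CH2-:6])=[CH:1]/C#N.CO[C:2](C)=[CH2:9]>>CO[C@:2]1(C)[CH2:6][N:3](C)[C@@H:1](C#N)[CH2:9]1`. The step drawn here, read from left to right, is a 1,3-dipolar cycloaddition of an azomethine ylide to an alkene. The ylide supplies the three-atom chain C1, N3, C6, and its two end carbons, C1 and C6, take up the new bonds. The alkene supplies the two carbons C2 and C9. Two bonds form. C1-C9 links the carbon with the cyano group to a carbon with two hydrogens. C6-C2 links the other carbon with two hydrogens to the carbon with the methoxy and methyl groups. C9-C2 and C1-N3 each drop to a single bond. No atom leaves: the product `CO[C@@:2]1(C)[CH2:9][C@H:1](C#N)[N:3](C)[CH2:6]1` holds every atom of both reactants. It contains a new five-membered ring of C1, N3, C6, C2 and C9 and carries no formal charges. N3 is now a neutral ring nitrogen with its methyl group, and C2 is a quaternary ring carbon. C1 and C2 are stereocentres, each drawn with a defined configuration. Barriers from the separated molecules, in electronic energy, in the gas phase, on geometries optimised at B3LYP-D3(BJ)/def2-SVP. Between B3LYP-D3(BJ)/def2-SVP and ωB97M-V/def2-TZVP this step's barrier moves by +3.3 kcal/mol: from 6.8 kcal/mol to 10.1 kcal/mol. Of its class 61 steps are computed alike: for them that move has a median of +3.5 kcal/mol, and eight of ten lie between +2.9 kcal/mol and +4.7 kcal/mol: this step lies inside that span. What to allow for on a next step of this class computed alike: 1.2 kcal/mol around the barrier at B3LYP-D3(BJ)/def2-SVP with the class's median added, as in eight of ten or more of these steps. For this step too the sum came within the allowance: 10.3 kcal/mol, 0.2 kcal/mol from its barrier at ωB97M-V/def2-TZVP.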